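A: We begin at the reactant end of the path, with `C[CH:3]([CH3:7])[S@@+:6](C)[CH-:1]c1ccoc1`. S6 carries the positive formal charge and three carbon substituents: a methyl group, C3 and C1. C1 carries the negative formal charge, one hydrogen and a five-membered ring with one oxygen atom. C3 bears a methyl group and C7, and C7 is a methyl carbon that holds H7.

B: So the two charged atoms are neighbours. How are H7 and C1 linked through the molecule?

A: Through a chain of five atoms: H7, C7, C3, S6, C1.

B: And what does the reaction do to that chain as drawn?

A: As drawn, it runs `C[CH:3]([CH3:7])[S@@+:6](C)[CH-:1]c1ccoc1>>C[CH:3]=[CH2:7].C[S:6][CH2:1]c1ccoc1`.

As drawn, from left to right, this step is an alpha',beta elimination of a free sulfonium ylide over five centres, the ylide carbon taking the beta hydrogen, giving an alkene and a sulfide.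

B: Name the bonds that change, and the species that come out.

A: H7-C1 forms, H7-C7 breaks and C3-S6 breaks. C7-C3 rises to a double bond. The products are `C=CC`, the alkene, and `C[S:6][CH2:1]c1ccoc1`, the sulfide, in which S6 keeps C1 and its methyl group.

B: What do the energies and bond orders in this calculation refer to?

A: Unless something else is named, an energy here is an electronic energy at B3LYP-D3(BJ)/def2-SVP in the gas phase and a barrier is counted from the minimum at the reactant end of the path. The charges are IAO charges and the bond orders are of Wiberg's kind, in the IAO basis.

B: Take H7 on its way from C7 to C1, and S6 on C3. Where do these atoms stand on the path?

A: In the calculation, once 25% of the stretch of the path in which the bonds change lies behind, the electronic energy at B3LYP-D3(BJ)/def2-SVP in the gas phase has come to 6.2 kcal/mol above the minimum at the reactant end of the path; H7-C1 measures 2.17 Å (bond order 0.06), H7-C7 measures 1.12 Å (0.89), C3-S6 measures 2.17 Å (0.56).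

B: Where does the transition state lie?

A: The transition state comes at 55% of the stretch of the path in which the bonds change.

B: How high is it?

A: The climb comes out as a barrier of 10.5 kcal/mol at B3LYP-D3(BJ)/def2-SVP in the gas phase, in electronic energy, above the minimum at the reactant end of the path. Beside it, the calculation has a barrier of 20.6 kcal/mol at ωB97M-V/def2-TZVP//B3LYP-D3(BJ)/def2-SVP in the gas phase, in electronic energy, above the minimum at the reactant end of the path.

B: How far have the three bonds come at that transition state?

A: At the transition state the three forming and breaking bonds stand, on average, at 36% of their change in bond order; under 40% counts as early and over 60% as late, so it is early; the per cent of the stretch measures something else, the place on the way.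

B: Do H7-C7 and H7-C1 change together, or one after the other?

A: Along the path H7-C7 and H7-C1 change together.

B: How does C3-S6 stand against H7-C1 at the transition state?

A: At the transition state, C3-S6 is further along than H7-C1.

B: Past the transition state, where do H7, C7 and S6 stand?

A: On the computed path, once 98% of the stretch of the path in which the bonds change lies behind, the electronic energy at B3LYP-D3(BJ)/def2-SVP in the gas phase has come to 19.3 kcal/mol below the minimum at the reactant end of the path; H7-C1 measures 1.11 Å (bond order 0.89), H7-C7 measures 2.08 Å (0.04), C3-S6 measures 2.77 Å (0.06). The point at 98% of that stretch is not the path's end: its energy stands 9.4 kcal/mol above the minimum at the product end of the path. In the calculation the step has a reaction energy of -28.7 kcal/mol at B3LYP-D3(BJ)/def2-SVP in the gas phase, in electronic energy, between the minima at the two ends of the path.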